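Which groups sit on the reacting atoms of `C[CH:9](C)[O:4]/[CH:1]=[N:3]/N>>C[CH:9](C)[N:3](N)[CH:1]=[O:4]`? C9 is the central carbon of an isopropyl group: it bears two methyl groups and one hydrogen, and its fourth bond runs to O4. O4 links it to C1, which bears one hydrogen and a double bond to N3. N3 carries an amino group.

What changes in this step is this: a carbon-nitrogen bond forms, a carbon-oxygen bond breaks, a carbon-oxygen single bond becomes a double bond and a carbon-nitrogen double bond becomes a single bond; the class of this step holds steps that start from one molecule, taken from two public data sets and computed anew, that share one pattern of such changes with it. The sorting looks at the changing bonds and at which of them share an atom, at nothing beyond in the molecule; the members hold up to 9 non-hydrogen atoms.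

Which atoms make up the reacting chain? It runs C9, O4, C1, N3. One end is C9, a saturated carbon. The other end is N3, with the amino nitrogen next to it.

Which bonds change along this chain? C9-N3 forms and joins the two ends. C9-O4 breaks. C1-O4 rises to a double bond, and C1-N3 drops to a single bond. The isopropyl carbon C9 has oxygen as its partner in the reactant and nitrogen as its partner in the product.

What shape do the reacting atoms take at the saddle point? There C9, O4, C1 and N3 form a ring of four atoms.

What is new in the product? It has the C9-N3 bond and the C1-O4 double bond. N3 now bears the isopropyl group, the amino group and C1, each through a single bond. C1 now bears a doubly bonded O4 and its hydrogen, a formyl group on N3.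

One level throughout, B3LYP-D3(BJ)/def2-SVP, geometries and harmonic frequencies included; 298.15 K, an ideal gas at 1 atm; in this class one molecule passes through the saddle point; each barrier is taken from the minimum at the reactant end of the path. A Gibbs free energy of activation adds to the electronic barrier the changes in zero-point energy, thermal enthalpy and, times minus the temperature, entropy. -3.1 kcal/mol: that is the correction of this step, whose barrier is 53.3 kcal/mol in electronic energy and 50.2 kcal/mol in free energy. The entropy term alone comes to -0.5 kcal/mol: a single molecule keeps its translation and nearly all its rotation on the way to the saddle point.

46 of this class's steps give a median correction of -1.9 kcal/mol; their middle four fifths span -3.6 kcal/mol to -0.4 kcal/mol; the step told here lies inside that range. For a further step of the class: its electronic barrier less 1.9 kcal/mol, margin 1.7 kcal/mol: enough in at least four of five counted steps. Here: 53.3 kcal/mol less 1.9 kcal/mol leaves 51.4 kcal/mol, against 50.2 kcal/mol computed: 1.2 kcal/mol apart, inside the margin.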